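What sits on the reacting atoms of `COC(=O)[C@@:6]12C[C@@H](C)[C@@H:2]([CH:9]=[CH:3]1)[O:5][C:4]2=O`? C6 carries the methyl ester group and is bonded to the lactone carbonyl carbon C4, to the alkene carbon C3 and to a methylene group. C2 carries one hydrogen and is bonded to the ring oxygen O5, to the alkene carbon C9 and to the ring carbon that bears the methyl group. You can count three bridges of two atoms each between C6 and C2: C3 and C9, C4 and O5, and the methylene carbon with the methyl-bearing carbon. The step as drawn runs `COC(=O)[C@@:6]12C[C@@H](C)[C@@H:2]([CH:9]=[CH:3]1)[O:5][C:4]2=O>>COC(=O)[C:6]1=[CH:3][CH:9]=[CH:2][C@H](C)C1.O=[C:4]=[O:5]`. The step drawn here, read from left to right, is a retro-Diels-Alder loss of carbon dioxide from the bicyclic adduct of a 2-pyrone and an alkene. Which bonds change? C6-C4 breaks and C2-O5 breaks. O5-C4 rises to a double bond, and C4 and O5 leave as carbon dioxide. What is new in the six-membered carbon ring that stays behind? C6-C3 rises to a double bond, C9-C2 rises to a double bond, and C3-C9 drops to a single bond. C6 now bears the ester group on a double bond, and C2 bears its hydrogen on a double bond. Geometries from B3LYP-D3(BJ)/def2-SVP; on them electronic energies in the gas phase, barriers from the reactant at its lowest located minimum. 36.2 kcal/mol at M06-2X/def2-TZVP, 35.8 kcal/mol at ωB97M-V/def2-TZVP: this step's barrier moves by -0.4 kcal/mol between the two. Over 244 steps of the class, computed alike, that change has a median of -0.5 kcal/mol; its middle eight tenths run from -0.7 kcal/mol to -0.2 kcal/mol: this step lies inside that span. Take the barrier at M06-2X/def2-TZVP of a next step computed alike and add the median of its class; the barrier at ωB97M-V/def2-TZVP should lie within 0.3 kcal/mol of that: it held in eight of ten or more of these steps. 0.4 kcal/mol is this step's miss with nothing added, 0.1 kcal/mol its miss with the median added (36.2 kcal/mol gives 35.7 kcal/mol, against 35.8 kcal/mol at ωB97M-V/def2-TZVP); the second is within the allowance. This step does not belong to the 244 steps counted.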